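`O=[C:9]1[CH2:7][C@:5](c2ccccc2)(c2ccncc2)[O:2]1`

Notes to self on this lactone. C5 is a quaternary carbon and a stereocentre as drawn: it carries a phenyl group and a pyridyl group, and it is bonded to the ring oxygen O2 and to the methylene carbon C7. The pyridyl nitrogen stands opposite the point of attachment. C7 sits next to the carbonyl carbon C9, and C9 bonds back to O2 and carries the exocyclic carbonyl oxygen. The lactone ring has four atoms.

The step as drawn: `O=[C:9]1[CH2:7][C@:5](c2ccccc2)(c2ccncc2)[O:2]1>>O=[C:9]=[O:2].c1ccc([C:5](c2ccncc2)=[CH2:7])cc1`.

The step drawn here, read from left to right, is a loss of carbon dioxide from a beta-lactone ([2+2] cycloreversion to an alkene).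

Reading the two sides against each other: C7-C9 breaks and C5-O2 breaks. C7-C5 rises to a double bond, and O2-C9 rises to a double bond. One fragment is carbon dioxide, made of C9, O2 and the exocyclic oxygen. The other fragment keeps both aryl groups on C5 and ends in a terminal methylene at C7.

The forecaster pictured a single transition state with positive charge spreading from C5 into the aryl rings. The forecaster reasoned that the phenyl and pyridyl rings would ease the stretching of C5-O2. The forecaster judged that this help should bring the barrier below that of an unactivated lactone. The forecaster argued that the loss of carbon dioxide should pay for the step, and that the conjugated diaryl alkene should add to the gain. From the structures one would expect the step to release energy.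

How high is the climb? The count needs a convention first: the level is ωB97M-V/def2-TZVP//B3LYP-D3(BJ)/def2-SVP in the gas phase and the energies are given in electronic energy, unless something else is named; a barrier is counted from the reactant at its lowest located minimum. For the opening of this ring the calculation finds a barrier of 36.8 kcal/mol in electronic energy above the reactant at its lowest located minimum at ωB97M-V/def2-TZVP//B3LYP-D3(BJ)/def2-SVP in the gas phase. On that height, the blind forecast of 30.0 kcal/mol for the barrier in electronic energy above the reactant at its lowest located minimum at ωB97M-V/def2-TZVP//B3LYP-D3(BJ)/def2-SVP in the gas phase lies 6.8 kcal/mol under the calculated value.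

From where is it counted, though? A second zero sits on the path itself, and there the climb comes out as a barrier of 36.4 kcal/mol in electronic energy above the minimum at the reactant end of the path at ωB97M-V/def2-TZVP//B3LYP-D3(BJ)/def2-SVP in the gas phase.

Next, the same saddle point and minima under other levels. With the saddle point and the minima on both sides kept as optimised at B3LYP-D3(BJ)/def2-SVP, the barrier in electronic energy above the reactant at its lowest located minimum in the gas phase comes to 29.2 kcal/mol at B3LYP-D3(BJ)/def2-SVP, 29.3 kcal/mol at B3LYP/6-31G(d), 27.9 kcal/mol at B3LYP-D3(BJ)/6-31G(d) and 36.8 kcal/mol at ωB97M-V/def2-TZVP. Set against the geometry's own level, going from B3LYP-D3(BJ)/def2-SVP to B3LYP/6-31G(d)//B3LYP-D3(BJ)/def2-SVP, in electronic energy in the gas phase, moves the barrier, counted from the reactant at its lowest located minimum, by 0.1 kcal/mol, which counts as about the same. In the same comparison, going from B3LYP-D3(BJ)/def2-SVP to B3LYP-D3(BJ)/6-31G(d)//B3LYP-D3(BJ)/def2-SVP, in electronic energy in the gas phase, lowers the barrier, counted from the reactant at its lowest located minimum, by 1.3 kcal/mol.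

Last come the continuum solvents. Going from the gas phase to a conductor-like polarizable continuum model of acetonitrile at B3LYP-D3(BJ)/def2-SVP, in electronic energy, lowers the barrier, counted from the reactant at its lowest located minimum, by 5.7 kcal/mol. With the other model, going from the gas phase to the SMD (solvation model based on density) continuum model of acetonitrile at B3LYP-D3(BJ)/def2-SVP, in electronic energy, lowers the barrier, counted from the reactant at its lowest located minimum, by 4.7 kcal/mol. For the second solvent, going from the gas phase to a conductor-like polarizable continuum model of toluene at B3LYP-D3(BJ)/def2-SVP, in electronic energy, lowers the barrier, counted from the reactant at its lowest located minimum, by 2.9 kcal/mol. Its other model adds this: going from the gas phase to the SMD (solvation model based on density) continuum model of toluene at B3LYP-D3(BJ)/def2-SVP, in electronic energy, lowers the barrier, counted from the reactant at its lowest located minimum, by 2.3 kcal/mol.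

Where does the step lead? The path ends at a reaction energy of -14.2 kcal/mol in electronic energy between the minima at the two ends of the path at ωB97M-V/def2-TZVP//B3LYP-D3(BJ)/def2-SVP in the gas phase. The calculation also reports a reaction energy of -17.4 kcal/mol in electronic energy between the minima at the two ends of the path at B3LYP-D3(BJ)/def2-SVP in the gas phase. The step has a reaction energy of -10.7 kcal/mol in electronic energy between the separate, relaxed molecules of the two sides at ωB97M-V/def2-TZVP//B3LYP-D3(BJ)/def2-SVP in the gas phase. As for the landing, the blind forecast of -15.0 kcal/mol for the reaction energy in electronic energy between the separate, relaxed molecules of the two sides at ωB97M-V/def2-TZVP//B3LYP-D3(BJ)/def2-SVP in the gas phase lies 4.3 kcal/mol under the calculated value.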